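Notes to self on one step, drawn as `C[C@@H:4](c1ncco1)[OH:1].C1CC1[N:6]=[CH2:3]>>C[C:4](c1ncco1)=[O:1].C1CC1[NH:6][CH3:3]`.

On first sight of the structures, the forecaster pictured H4 going over to C3 as a hydride-like hydrogen and H1 going over to N6 as a proton.

The step drawn here, read from left to right, is an uncatalysed transfer of two hydrogens from an alcohol to an imine.

Partner A is `C[C@H:4]([OH:1])c1ncco1`, which bears O1, C4, H4 and H1, and partner B is `[CH2:3]=[N:6]C1CC1`, which bears C3 and N6.

Reading the drawing: C4 carries a methyl group, O1, H4 and the oxazole ring, joined through the ring carbon between its nitrogen and its oxygen. N6 carries the cyclopropyl ring and is double-bonded to C3, a methylene end. As drawn, H4-C3 and H1-N6 form; H4-C4 and O1-H1 break. C4-O1 rises to a double bond and C3-N6 drops to a single bond.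

The forecaster judged N6 a good proton acceptor and thought the oxazole ring would make the hydroxyl on O1 more acidic. That pairing should put the proton transfer in front, with H1-N6 short and O1-H1 long at the transition state. The hydride transfer was expected to trail it. The forecaster argued that the oxazole ring would give no help with the positive character building on C4 as H4 departs. It also reasoned that the open carbon C3 would be a willing acceptor and would keep the hydride transfer from running very late. H4 should then stand roughly midway between C4 and C3, with H4-C4 clearly stretched. With one transfer in front and the other near its midpoint, the transition state as a whole should be central. The forecaster reasoned that an uncatalysed double transfer would demand much reorganisation and carry an entropic cost from the two-partner complex, and that both would show in the free-energy barrier.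

Now the calculation, lengths to begin with, and the carbon side of the transfer. At C4 the alcohol starts with H4-C4 measuring 1.11 Å at the reactant end of the path. The optimised transition state has H4-C4 measuring 1.29 Å at the transition state. The forecast of 1.38 Å for H4-C4 turned out 0.09 Å too long, which counts as a hit. The same hydrogen on its new carbon shows H4-C3 measuring 1.51 Å, and the finished amine has H4-C3 measuring 1.11 Å at the product end of the path.

Over to H1. The path starts from O1-H1 measuring 0.98 Å at the reactant end of the path, and the finished amine has H1-N6 measuring 1.02 Å at the product end of the path. Between those two ends, the transition state has O1-H1 measuring 1.35 Å at the transition state and H1-N6 measuring 1.16 Å. The forecast of 1.20 Å for H1-N6 turned out 0.04 Å too long, which counts as a hit.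

Lengths alone leave open how much bonding each contact still has. The charges are IAO charges and the bond orders are of Wiberg's kind, in the IAO basis, at B3LYP-D3(BJ)/def2-SVP. The bond order of H4-C3 at the transition state, 0.35, is smaller than that of H1-N6, 0.59, and the bond order of H4-C4 at the transition state, 0.55, is larger than that of O1-H1, 0.30. The two heavy-atom bonds come in at a bond order of 1.26 for C4-O1 at the transition state and a bond order of 1.45 for C3-N6.

How far has each of the four come? H4-C4 has covered 40% of the way to its product bond order, and H4-C3 has covered 37% of the way to its product bond order. On the other transfer, O1-H1 has covered 61% of the way to its product bond order, and H1-N6 has covered 60% of the way to its product bond order. On average the four forming and breaking bonds stand at 50% of their change in bond order. The blind forecast that the transition state would be central holds: this is a central transition state.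

Which motion carries the crossing? The transition state has a single imaginary frequency of 1160i cm-1. O1-H1 makes up 33% of the stretching of the four forming and breaking bonds in the imaginary mode, and H4-C3 makes up 25% of the stretching of the four forming and breaking bonds in the imaginary mode. Of the remaining two, H4-C4 makes up 23% of the stretching of the four forming and breaking bonds in the imaginary mode, and H1-N6 makes up 19% of the stretching of the four forming and breaking bonds in the imaginary mode. Along the path the bonds change in one stage.

On to energies. What follows is free energy (low modes after Grimme, 1 atm) at PBE0-D3(BJ)/def2-TZVP on geometries from B3LYP-D3(BJ)/def2-SVP in the gas phase, with each barrier counted from the complex of the two partners, wherever nothing else is named.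

What does each partner pay to reach its transition-state geometry? The electronic distortion energy of partner A at B3LYP-D3(BJ)/def2-SVP in the gas phase, 62.3 kcal/mol, is larger than that of partner B, 8.5 kcal/mol. Set against that stands an electronic interaction energy of -51.6 kcal/mol between the two distorted partners at the transition state at B3LYP-D3(BJ)/def2-SVP in the gas phase. For the frontier orbitals of the two partners, the gap from the HOMO of partner A to the LUMO of partner B at B3LYP-D3(BJ)/def2-SVP, 6.7 eV, and the gap from the HOMO of partner B to the LUMO of partner A at B3LYP-D3(BJ)/def2-SVP, 6.6 eV, are about the same.

Across the whole step the calculation has a -5.6 kcal/mol reaction energy at PBE0-D3(BJ)/def2-TZVP//B3LYP-D3(BJ)/def2-SVP in the gas phase, in free energy (low modes after Grimme, 1 atm), between the minima at the two ends of the path.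

Now the climb itself. The path carries a 19.1 kcal/mol barrier at B3LYP-D3(BJ)/def2-SVP in the gas phase, in electronic energy, above the separated molecules.

The height to note down is a 28.2 kcal/mol barrier at PBE0-D3(BJ)/def2-TZVP//B3LYP-D3(BJ)/def2-SVP in the gas phase, in free energy (low modes after Grimme, 1 atm), above the complex of the two partners.

The blind forecast of 31.0 kcal/mol for the barrier in free energy (low modes after Grimme, 1 atm) above the complex of the two partners at PBE0-D3(BJ)/def2-TZVP//B3LYP-D3(BJ)/def2-SVP in the gas phase turned out 2.8 kcal/mol too high. For steps of this kind the more reliable ωB97M-V/def2-TZVP puts the barrier above the complex of the two partners about 7 kcal/mol higher than PBE0-D3(BJ)/def2-TZVP does.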